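What sits at the reacting atoms of this step? You can read it off the drawing: `F[C:4]1=[CH:6][CH2:5][CH2:8][CH:9]=[CH:1]1.O=C1OC(=O)[CH:2]=[CH:13]1>>F[c:4]1[cH:6][cH:5][cH:8][cH:9][cH:1]1.O=C1OC(=O)[CH2:2][CH2:13]1`. As drawn, from left to right, this step is a transfer of two hydrogens from a dihydroarene to an alkene, drawn as one step. Start on the left. The first molecule is a six-membered carbon ring with two ring double bonds and one fluorine. Which atoms carry the hydrogens in question? They are C5 and C8, two methylene carbons bonded to each other; H5 sits on C5 and H8 on C8. Each of the two has a doubly bonded ring carbon next to it, C6 beside C5 and C9 beside C8. The fluorine sits on C4, the partner of C6 in its double bond. Now the second molecule, maleic anhydride, a five-membered ring. Its reacting atoms are C2 and C13, joined by a double bond; each carries one hydrogen and stands next to a carbonyl group. What changes on the way to the right-hand side? Two bonds form, H5-C13 and H8-C2, and two break, H5-C5 and C8-H8. C13-C2 drops to a single bond. The anhydride on the right is succinic anhydride, with C2 and C13 as methylene carbons. In the other product, C5-C8, C5-C6 and C8-C9 gain double-bond character, and you are looking at the benzene ring of fluorobenzene, with one hydrogen each on C5 and C8. In this class two molecules become two others; everything here is at B3LYP-D3(BJ)/def2-SVP in the gas phase, the geometries and harmonic frequencies too; both reaction energies are differences between the separate, relaxed molecules of the two sides, product side less reactant side. The electronic reaction energy of this step, -39.6 kcal/mol, becomes -38.8 kcal/mol with zero-point energy: the correction amounts to +0.8 kcal/mol. The correction is a change in zero-point energy, the energy that every vibration keeps even at absolute zero: the product side's less the reactant side's. Class aside, over 2,071 computed steps in which two molecules become two others, none larger than 23 non-hydrogen atoms, the middle one of the corrections is +1.2 kcal/mol; four in five stay between -0.2 kcal/mol and +1.8 kcal/mol; a step of an unknown class can go by this: add 1.2 kcal/mol to its electronic reaction energy, give or take 1.4 kcal/mol. A step run backwards has the opposite correction, though, so that estimate holds only for steps like those counted. The 42 steps counted for this class have their median correction at +1.2 kcal/mol, and four in five of the corrections lie between +0.8 kcal/mol and +1.4 kcal/mol; this step lies at the lower end of that range. On a further step of the class the estimate of the reaction energy with zero-point energy is its electronic reaction energy plus 1.2 kcal/mol, give or take 0.4 kcal/mol (how far that range reaches from its median); the two margins come from how far the corrections scatter; the error of the level itself is in neither. This step by the coarser rule: -38.4 kcal/mol, against -38.8 kcal/mol from the calculation, a gap of 0.4 kcal/mol, inside that rule's margin of 1.4 kcal/mol. With the class's median instead, -39.6 kcal/mol plus 1.2 kcal/mol makes -38.4 kcal/mol, 0.4 kcal/mol away from the computed -38.8 kcal/mol, inside the class's margin of 0.4 kcal/mol; of the two rules neither lands nearer.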